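Start with what the drawing gives. In `CC(C)C/[CH:7]=[CH:4]/[O:9][CH2:8][CH:6]=[CH2:5]` the one substituent on the reacting atoms is an isobutyl group, and it sits on C7. It joins C7 through its methylene carbon, so the branch point with its two methyl groups lies one carbon out from the reacting atoms. C7 also carries a hydrogen and is double-bonded to C4. C4 carries a hydrogen and is bonded to the ether oxygen O9. On the other side of O9 comes an unsubstituted three-carbon chain: the methylene carbon C8, then C6 with its hydrogen, then the methylene end C5, with a double bond between C6 and C5. So this is an open-chain ether with one alkene on each side of the oxygen, and C7 and C5 are the alkene ends that have to meet.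

In this step the new bond C7-C5 forms and O9-C8 breaks. C4-O9 rises to a double bond. C8-C6 rises to a double bond. C7-C4 drops to a single bond, and C6-C5 drops to a single bond. The atoms C7, C4, O9, C8, C6 and C5 make up the ring of six atoms at the transition state, and that ring is a chair.

The product is the aldehyde `[CH2:8]=[CH:6][CH2:5][C@@H:7]([CH:4]=[O:9])CC(C)C`. C4 is now the aldehyde carbon, with its hydrogen, and O9 is the carbonyl oxygen. The isobutyl group stays on C7, which now holds four different groups: a hydrogen, the isobutyl group, the aldehyde carbon C4 and the chain starting at C5. That makes C7 a stereocentre, drawn here with one configuration. C5 is now a methylene carbon in that chain, C6 keeps its hydrogen, and C8 has become the methylene end of a terminal alkene.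

53 reactions that we have computed ourselves make up a card of this reaction's class: each, as drawn, a Claisen-type [3,3]-sigmatropic rearrangement of an allyl vinyl or allyl aryl ether, sulfide or amine, each with a path that joins its two ends; all of them are computed here along the path that passes through a chair-shaped saddle point, start from a 1-substituted allyl vinyl ether, and vary in the (E) group on the end carbon of the vinyl part. The level is ωB97M-V/def2-TZVP//B3LYP-D3(BJ)/def2-SVP in the gas phase, the energies are electronic, and a barrier counts from the minimum at the reactant end of the path. On the card the middle eight tenths of the barriers run from 28.3 kcal/mol to 32.2 kcal/mol, around a median of 30.5 kcal/mol. Tried on its own members, each left out in turn, the median of the others misses the calculated barrier by 1.0 kcal/mol on the mean; 79% of these estimates lie within two kcal/mol. For this reaction the estimate, the median of the other members, is 30.5 kcal/mol. Its calculated barrier is 30.3 kcal/mol. This barrier lies inside the span in which eight of ten of the card's barriers lie. At 0.2 kcal/mol too high, the estimate's miss is smaller than the card's mean error of 1.0 kcal/mol. At the saddle point, C7-C5 measures 2.35 Å to 2.40 Å in eight of ten of the card's reactions, 2.37 Å by the card's estimate and 2.35 Å in the calculation; O9-C8 measures 1.92 Å to 1.98 Å in eight of ten of the card's reactions, 1.95 Å by the card's estimate and 1.92 Å in the calculation. Judged by how far the bond changes have come, the transition state is central.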